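`CC[N+:1](=[CH2:4])[O-:9].FC[C:6]#[CH:7]>>CC[N:1]1[CH2:4][CH:7]=[C:6](CF)[O:9]1`

`CC[N+:1](=[CH2:4])[O-:9].COCC[C:6]#[CH:7]>>CC[N:1]1[CH2:4][CH:7]=[C:6](CCOC)[O:9]1`

The pair shown is made of two reactions of a single class: from left to right as drawn, a 1,3-dipolar cycloaddition of a nitrone to an alkyne each time.

A single group separates the two reactions: the fluoro member carries a fluoro group where the methoxymethyl member carries a methoxymethyl group, each on the methylene carbon bonded to C6 of the alkyne. On the left-hand side of each reaction stand two molecules. One is the nitrone, with C4 doubly bonded to N1, an ethyl group and O9 also on N1, a positive formal charge on N1 and a negative one on O9. The other is a terminal alkyne, with hydrogen on C7 and the chain bearing the changed group on C6. On the right-hand side stands one molecule, a five-membered ring of N1, C4, C7, C6 and O9. This ring holds two bonds absent from the left-hand side, C4-C7 and O9-C6. C4-N1 drops to a single bond, C7-C6 is a triple bond on the left and a double bond on the right, and the formal charges on N1 and O9 are gone. No link between two atoms is lost outright. On both sides the methylene carbon stands next to C6, an atom whose bonds change. The fluoro or methoxymethyl group itself sits further off, two bonds from C6.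

A reaction energy is, for both members, the difference between the separate, relaxed molecules of the two sides, left-hand side subtracted from right-hand side; lower means more negative or less positive, and a lower member is named only where the two differ by more than 1.0 kcal/mol; the same structures, optimised at B3LYP-D3(BJ)/def2-SVP, are used for both kinds of energy, and the harmonic frequencies come from that level; neither the level nor the medium changes: each number is a reaction energy at B3LYP-D3(BJ)/def2-SVP in the gas phase; free energy is meant at 298.15 K, with each molecule as an ideal gas at 1 atm; two molecules end as one in both reactions: translation and rotation are given up for vibration, a loss of entropy that the free energy counts and the electronic energy does not.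

The reaction energies in electronic energy are -52.6 kcal/mol (the fluoro member) and -50.8 kcal/mol (the methoxymethyl member); the difference comes to 1.8 kcal/mol, and the lower value belongs to the fluoro member.

In free energy the fluoro member shows a reaction energy of -35.8 kcal/mol, the methoxymethyl member one of -33.4 kcal/mol; the difference comes to 2.4 kcal/mol, and the lower value belongs to the fluoro member.

The methoxymethyl member's reaction energy less the fluoro member's equals the energy of an exchange on paper, in which the methoxymethyl member's reaction runs forwards and the fluoro member's backwards.

The fluoro member's reaction energy shifts by +16.8 kcal/mol between electronic energy and free energy; the methoxymethyl member's shifts by +17.4 kcal/mol; the difference reads +1.8 kcal/mol in electronic energy and +2.4 kcal/mol in free energy and so changes by 0.6 kcal/mol.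

For this class the count runs over 299 pairs, which draw on 305 reactions: by size, reaction energies shift by 16.8 kcal/mol in the median and differences change by 0.5 kcal/mol; eight in ten differences change by no more than 1.1 kcal/mol; a lower member can be named in electronic energy in 191 pairs: in free energy the same member is lower in 175, the other in none, and the call is too close in 16; that count includes this pair.

For a pair of the class that was not counted, the difference in free energy can be put equal to the one in electronic energy, a rule that is off by 1.1 kcal/mol or less eight times out of ten; of the 191 ranked pairs the ranking survives in 175; the 0.5 kcal/mol of a difference compares with 16.8 kcal/mol for a reaction energy on its own: at least double; the 1.1 kcal/mol reflects how the differences scatter, not how accurate the harmonic treatment is.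

For this pair the rule is off by 0.6 kcal/mol, a miss within the 1.1 kcal/mol that covers eight pairs in ten; in electronic energy as in free energy, the lower reaction energy belongs to the fluoro member.

How often such an estimate holds was counted on some computed cases of the class; for further cases it may hold less often.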